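What changes in this chlorinated aryl-substituted vinyl ether when it rearranges, and how high is its barrier?

Let us start with what sits on the reacting atoms in `Clc1ccccc1[C:1]([O:3][CH2:5][C:2]#[CH:6])=[CH2:4]>>Clc1ccccc1[C:1](=[O:3])[CH2:4][CH:6]=[C:2]=[CH2:5]`. C1 bears the aryl ring, whose chlorine stands on the ring carbon next to the point of attachment. C1 also carries the ether oxygen O3 and is double-bonded to C4, a terminal methylene carbon. On the other side of O3 stands C5, a methylene carbon that ties O3 to the alkyne. C2 is the inner alkyne carbon, and C6 is the terminal one, with one hydrogen.

As drawn, from left to right, this step is a propargyl Claisen-type [3,3]-sigmatropic rearrangement to an allene.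

Six atoms take part, in the chain C4, C1, O3, C5, C2, C6, and the two ends of that chain are the carbons that meet. C4-C6 forms, and it is the one new sigma bond of the step. O3-C5 breaks, and it is the one bond lost. Four other bonds change their order. C1-O3 rises to a double bond, and C4-C1 drops to a single bond. C5-C2 rises to a double bond, and C2-C6, a triple bond in the reactant, is a double bond in the product. At the saddle point the reacting atoms form a ring of six atoms. No hydrogen changes its carbon, and the aryl ring with its chlorine stays on C1. What is new in `[CH2:5]=[C:2]=[CH:6][CH2:4][C:1](=[O:3])c1ccccc1Cl` is a ketone at C1 and an allene made of C6, C2 and C5, tied to the ketone through the methylene carbon C4.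

Electronic energies in the gas phase, barriers from the reactant at its lowest located minimum; both levels on geometries from B3LYP-D3(BJ)/def2-SVP. This step's barrier is 23.8 kcal/mol at B3LYP-D3(BJ)/def2-SVP and 24.2 kcal/mol at B3LYP-D3(BJ)/def2-TZVP: it moves by +0.4 kcal/mol. Its class, 177 steps computed alike, has a median of -1.1 kcal/mol for that change, with eight of ten from -1.8 kcal/mol to +0.1 kcal/mol: this step lies over the upper end of that span. What to allow for on a next step of this class computed alike: 1.2 kcal/mol around the barrier at B3LYP-D3(BJ)/def2-SVP with the class's median added, as in eight of ten or more of these steps. This step's own sum, 22.7 kcal/mol, misses its barrier at B3LYP-D3(BJ)/def2-TZVP by 1.5 kcal/mol: more than the allowance; with nothing added the two barriers lie 0.4 kcal/mol apart; this step is one of the 177 steps counted.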